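If I swap the 2-furyl group on the end of a diene for a methoxymethyl group, what happens to the barrier for closing a ring onto an aldehyde, and what happens to each new bond at the transition state?

Start with the drawing for the 2-furyl member: `c1coc(/[CH:6]=[CH:4]/[CH:2]=[CH2:3])c1.FC(F)[CH:9]=[O:7]>>FC(F)[C@@H:9]1[CH2:3][CH:2]=[CH:4][C@H:6](c2ccco2)[O:7]1`. The diene `[CH2:3]=[CH:2]/[CH:4]=[CH:6]/c1ccco1` meets the aldehyde `[O:7]=[CH:9]C(F)F`, and two new bonds are drawn. C3-C9 forms between the methylene end of the diene and the aldehyde carbon. C6-O7 forms at the other end of the diene and closes a six-membered ring that holds one oxygen. Along the path, C3-C2 and C4-C6 drop to single bonds, C2-C4 rises to a double bond, and C9-O7 drops to a single bond.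

The methoxymethyl member keeps the aldehyde and brings the diene `[CH2:3]=[CH:2]/[CH:4]=[CH:6]/COC`. The change sits directly on C6, an atom that picks up a new bond in this reaction, and C3 stands at the opposite end of the diene. Does the swap touch the barrier? Does it reach the bond at C6, the bond at C3, or both?

Energies come in here: what follows is electronic energy at ωB97M-V/def2-TZVP on geometries from B3LYP-D3(BJ)/def2-SVP in the gas phase, with each barrier counted from the separated molecules, wherever nothing else is named. In the calculation, going from the 2-furyl member to the methoxymethyl member lowers the barrier in electronic energy above the separated molecules at ωB97M-V/def2-TZVP//B3LYP-D3(BJ)/def2-SVP in the gas phase by 1.9 kcal/mol, from 16.9 kcal/mol to 15.0 kcal/mol.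

Now for the two transition states. To put a figure on how far each bond has come, bond orders are Wiberg bond orders in the IAO basis, at B3LYP-D3(BJ)/def2-SVP. The group stands on C6. The bond to ask about next is C6-O7. How long is it in each member? C6-O7 at the transition state of the 2-furyl member, 2.30 Å, is longer than that bond at the transition state of the methoxymethyl member, 2.16 Å. On the bond-order scale, C6-O7 has made 23% of its change in bond order at the transition state of the 2-furyl member, and C6-O7 has made 28% of its change in bond order at the transition state of the methoxymethyl member.

Then comes the bond at the opposite end of the diene. For C3-C9, the share of its change in bond order that C3-C9 has made at the transition state of the 2-furyl member, 54%, is larger than that at the transition state of the methoxymethyl member, 46%. The optimised structures have this: C3-C9 at the transition state of the methoxymethyl member, 2.01 Å, is longer than that bond at the transition state of the 2-furyl member, 1.90 Å.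

Within each member, how do the two new bonds stand against each other? Here, at the transition state of the 2-furyl member, C6-O7 is less advanced than C3-C9, and at the transition state of the methoxymethyl member, C3-C9 is further along than C6-O7. Along the whole path, the transition state is early in both members.

Where does each reaction end up, once the ring is closed? For the two products, the reaction energy in electronic energy between the separate, relaxed molecules of the two sides at ωB97M-V/def2-TZVP//B3LYP-D3(BJ)/def2-SVP in the gas phase for the 2-furyl member, -28.9 kcal/mol, is higher than that for the methoxymethyl member, -34.0 kcal/mol.

Does the C3-C9 distance go along with the barrier in this pair?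

In this pair the lower barrier in electronic energy above the separated molecules at ωB97M-V/def2-TZVP//B3LYP-D3(BJ)/def2-SVP in the gas phase goes with the longer C3-C9 distance at the transition state.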